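At the reactant end of the path stand two separate molecules, `CC(=O)[CH:6]=[N+:7]=[N-:3]` and `C/[CH:8]=[CH:4]/CO`. In the first, C6 bears an acetyl group and one hydrogen, and it is linked through N7 to the terminal nitrogen N3; as drawn, N7 has a formal positive charge and N3 a formal negative one. In the second, C8 and C4 are joined by a double bond; C8 carries a methyl group, C4 a hydroxymethyl group. The product `CC(=O)[C@H:6]1[N:7]=[N:3][C@H:8](C)[C@H:4]1CO` is a ring of five atoms, in which C6, N7, N3, C8 and C4 are linked in turn. Reading the two sides against each other shows what has to happen. Two bonds form: C6-C4 is a new bond between the carbon next to the acetyl group and the carbon with the hydroxymethyl group, and N3-C8 is a new bond between the terminal nitrogen and the carbon with the methyl group. C6-N7 drops to a single bond, and C4-C8 drops to a single bond as well. In the product, the double bond of the ring lies between the two nitrogen atoms. The whole change reads `CC(=O)[CH:6]=[N+:7]=[N-:3].C/[CH:8]=[CH:4]/CO>>CC(=O)[C@H:6]1[N:7]=[N:3][C@H:8](C)[C@H:4]1CO`. At the transition state the reacting atoms form a ring of five atoms, and the carbonyl of the acetyl group is s-trans to the C6-N7 bond.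

Three questions are open. Where on the path does the energy reach its top, and how high is that top? How long are the two new bonds there, and what are their bond orders? Do the two new bonds change one after the other or side by side?

Two conventions are needed for the answers. For the bonds, bond orders are Wiberg bond orders in the IAO basis and charges are IAO charges. For the energies, unless something else is named, an energy here is an electronic energy at B3LYP-D3(BJ)/def2-SVP in the gas phase, and a barrier is counted from the complex of the two partners.

The place to look at is the top of the profile, and there the two gaps that have to close. In the calculation, at 42% of the stretch of the path in which the bonds change the electronic energy at B3LYP-D3(BJ)/def2-SVP in the gas phase is 23.4 kcal/mol above the complex of the two partners, with C6-C4 at 2.25 Å (bond order 0.36), N3-C8 at 2.16 Å (0.35). The climb to this point comes out as a 23.4 kcal/mol barrier in electronic energy above the complex of the two partners at B3LYP-D3(BJ)/def2-SVP in the gas phase. On the same geometries the second method yields a 26.3 kcal/mol barrier in electronic energy above the complex of the two partners at ωB97M-V/def2-TZVP//B3LYP-D3(BJ)/def2-SVP in the gas phase.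

Beyond the top, the same two distances and their bond orders are again what to look at, now on the product side of the path. The computed path shows that at 77% of the stretch of the path in which the bonds change the electronic energy at B3LYP-D3(BJ)/def2-SVP in the gas phase is 7.0 kcal/mol above the complex of the two partners, with C6-C4 at 1.86 Å (bond order 0.79), N3-C8 at 1.83 Å (0.76).

There remains the question of sequence for the two new bonds. Followed over the whole stretch, along the path C6-C4 and N3-C8 change together.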